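`C=C/[CH:4]=[N+:9](/C)[O-:3].FC(F)(F)[N:6]=[CH2:7]>>C=C[C@@H:4]1[N:9](C)[O:3][CH2:7][N:6]1C(F)(F)F`

`C/[CH:4]=[N+:9](/C)[O-:3].FC(F)(F)[N:6]=[CH2:7]>>C[C@@H:4]1[N:9](C)[O:3][CH2:7][N:6]1C(F)(F)F`

The pair shown is made of two reactions of a single class: from left to right as drawn, a 1,3-dipolar cycloaddition of a nitrone to an imine each time.

Shared by the vinyl member and the methyl member is the imine on each left-hand side: its nitrogen N6 carries the trifluoromethyl group, and its carbon C7 is a methylene end, double-bonded to N6. Beside the imine on each left-hand side stands a nitrone, in which C4 is double-bonded to the positively charged N9, and N9 also carries a methyl group and the negatively charged O3. Each right-hand side holds a single molecule, a five-membered ring of the atoms C4, N9, O3, C7 and N6. That ring contains two bonds absent from the left-hand side: C4-N6 and O3-C7 are new. C4-N9 drops to a single bond, N6-C7 drops to a single bond, and the formal charges on N9 and O3 are gone. The one group that is changed is the substituent on C4: a vinyl group in the vinyl member, a methyl group in the methyl member. On the left-hand side it sits on the nitrone carbon C4; on the right-hand side it sits on the same atom, now the ring carbon bonded to N6 and N9. Either way, the group stands directly on an atom whose bonds change.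

Right-hand side less left-hand side, taken between the separate, relaxed molecules of the two sides: that is either member's reaction energy; the reaction energies compared come from the single level B3LYP-D3(BJ)/def2-SVP, for the gas phase; reaction energies are ranked with their signs, the more negative being the lower, and not ranked at 1.0 kcal/mol or less apart; structures are not part of the comparison: reactants and products are those of B3LYP-D3(BJ)/def2-SVP, and so are the harmonic frequencies; in the free energies the temperature is 298.15 K and each molecule is an ideal gas at 1 atm; where two molecules become one, the free motion of two is traded for vibration in one, and the entropy so lost puts the reaction energy in free energy above the electronic one.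

In electronic energy the reaction energy of the vinyl member is -21.2 kcal/mol and that of the methyl member -28.3 kcal/mol: a difference of 7.1 kcal/mol, and the methyl member lies lower.

The vinyl member's reaction energy in free energy amounts to -4.1 kcal/mol, the methyl member's to -10.1 kcal/mol; the methyl member's reaction energy is the lower of the two, by 6.0 kcal/mol.

The difference, the methyl member's reaction energy less the vinyl member's, is itself a reaction energy: that of a formal exchange, the methyl member's reaction run forwards and the vinyl member's run backwards.

On going from electronic energy to free energy the reaction energy of the vinyl member shifts by +17.1 kcal/mol, the one of the methyl member by +18.2 kcal/mol; the difference was -7.1 kcal/mol and becomes -6.0 kcal/mol: a change of 1.1 kcal/mol.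

In this class, where 30 pairs of 44 reactions are counted, 0.3 kcal/mol is the median size of a difference's change, 17.4 kcal/mol that of a reaction energy's shift; in eight pairs out of ten the change is 0.9 kcal/mol or less; for the 23 pairs that can be ranked in electronic energy, the ranking in free energy is the same in 21, reversed in none and too close to call in 2; this pair was itself counted.

For a pair of the class that was not counted, take the difference in free energy to be its value in electronic energy: within 0.9 kcal/mol of that value eight times out of ten; in 21 of the 23 ranked pairs the lower member stays the same; for a single reaction energy the median shift is 17.4 kcal/mol, two times the difference's 0.3 kcal/mol or more; the accuracy of the harmonic treatment is not what these counts test.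

Held against that rule, this pair's difference changes by 1.1 kcal/mol, outside the rule's 0.9 kcal/mol; and the methyl member keeps the lower reaction energy from electronic energy to free energy.

How often such an estimate holds was counted on some computed cases of the class; for further cases it may hold less often.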